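`C[S@@:6]([CH2:4][C:7](c1ccccc1)=[CH2:3])=[O:9]`

A: Five atoms make up the ring in which the bonds change: S6, O9, C3, C7 and C4, in the step `C[S@@:6]([CH2:4][C:7](c1ccccc1)=[CH2:3])=[O:9]>>C[S:6][O:9][CH2:3][C:7](c1ccccc1)=[CH2:4]`.

B: What kind of step is that?

A: The step drawn here, read from left to right, is a [2,3]-sigmatropic rearrangement of an allylic sulfoxide or selenoxide (the Mislow-Evans type).

B: Which bonds change around the ring?

A: C3-O9 forms and C4-S6 breaks. C3-C7 drops to a single bond, C7-C4 rises to a double bond, and S6-O9 drops to a single bond.

B: How high is the saddle point, then? Which kind of energy do we quote, and from where do we count it?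

A: Take the convention first: unless something else is named, barriers are counted from the reactant at its lowest located minimum and given in electronic energy, in the gas phase, at ωB97M-V/def2-TZVP//B3LYP-D3(BJ)/def2-SVP. On that footing, the calculation gives a 26.3 kcal/mol barrier at ωB97M-V/def2-TZVP//B3LYP-D3(BJ)/def2-SVP in the gas phase, in electronic energy, above the reactant at its lowest located minimum.

B: Zero-point energy comes next. Where does that place the barrier?

A: That kind of energy yields a 25.3 kcal/mol barrier at ωB97M-V/def2-TZVP//B3LYP-D3(BJ)/def2-SVP in the gas phase, in electronic energy with zero-point energy, above the reactant at its lowest located minimum.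

B: And enthalpy?

A: Here we have a 25.1 kcal/mol barrier at ωB97M-V/def2-TZVP//B3LYP-D3(BJ)/def2-SVP in the gas phase, in enthalpy, above the reactant at its lowest located minimum.

B: Say what the free energy of activation is before you quote it.

A: It is the difference between the transition state and the reactant in the thermodynamic potential that applies at constant temperature and pressure, each taken in the same standard state.

B: Its value?

A: The harmonic treatment brings a 25.9 kcal/mol barrier at ωB97M-V/def2-TZVP//B3LYP-D3(BJ)/def2-SVP in the gas phase, in free energy (harmonic, 1 atm), above the reactant at its lowest located minimum.

B: What about the low modes?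

A: Grimme's treatment of them brings a 25.6 kcal/mol barrier at ωB97M-V/def2-TZVP//B3LYP-D3(BJ)/def2-SVP in the gas phase, in free energy (low modes after Grimme, 1 atm), above the reactant at its lowest located minimum.

B: Now the standard state.

A: For the harmonic treatment, we find a 25.9 kcal/mol barrier at ωB97M-V/def2-TZVP//B3LYP-D3(BJ)/def2-SVP in the gas phase, in free energy (harmonic, 1 M), above the reactant at its lowest located minimum. For the low modes after Grimme, we find a 25.6 kcal/mol barrier at ωB97M-V/def2-TZVP//B3LYP-D3(BJ)/def2-SVP in the gas phase, in free energy (low modes after Grimme, 1 M), above the reactant at its lowest located minimum.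

B: Every count so far has shared one starting point. Does the path offer another?

A: Yes, its own end on the reactant side is a starting point too, and from there the calculation reports a 25.4 kcal/mol barrier at ωB97M-V/def2-TZVP//B3LYP-D3(BJ)/def2-SVP in the gas phase, in electronic energy, above the minimum at the reactant end of the path.

B: Where does the step lead?

A: The step has a reaction energy of -11.3 kcal/mol at B3LYP-D3(BJ)/def2-SVP in the gas phase, in electronic energy, between the minima at the two ends of the path.

B: And with the other functional?

A: The step has a reaction energy of 0.9 kcal/mol at ωB97M-V/def2-TZVP//B3LYP-D3(BJ)/def2-SVP in the gas phase, in electronic energy, between the minima at the two ends of the path.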